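`N(S(c1ccc(C)cc1)(=O)=O)(C[C:3]([NH:6][c:4]1[n:1]cccc1OC)=[O:2])c1c(cccc1)OC`

A methoxybenzene ring and a methylbenzene ring meet at a sulfonamide, the first on its nitrogen and the second on its sulfur. That nitrogen also carries a methylene, which leads to the amide carbonyl carbon C3, and the amide nitrogen N6 holds a methoxypyridine ring through C4, the ring carbon between N1 and the carbon bearing the methoxy group. Here it is: `N(S(c1ccc(C)cc1)(=O)=O)(C[C:3]([NH:6][c:4]1[n:1]cccc1OC)=[O:2])c1c(cccc1)OC`

The moving part is C3-N6, the bond from the carbonyl carbon to the amide nitrogen. No bond forms or breaks: this is a rotation about the bond from carbon to nitrogen of an N-aryl amide. C3 holds O2 and the methylene, and N6 holds H6 and C4. Geometries and energies were taken from OrbMol v2 (a neural network potential).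

The forecaster read H6 as sitting on the side of O2, which put the aryl carbon C4 next to the methylene, the less favoured cis-type amide, and took the motion as carrying it to the usual trans-type form. That made the start a raised minimum, with the barrier counted from that higher floor. Turning about C3-N6 had to break the overlap of the nitrogen lone pair with the carbonyl, at the full cost of a secondary amide, but the electron-poor pyridine ring competed for that lone pair and was thought to trim the price. The methoxy oxygen could accept a contact from H6 at the start, and as it moved with the ring, part of that contact was judged to survive at the saddle and to count for little. The sulfonyl oxygens were seen as offering H6 a contact along the way or at the end, helping the product side. At the saddle the forecaster pictured N6 pyramidalised, with its lone pair perpendicular to the carbonyl π system and pointing away from O2. The bond itself was pictured stretching to almost a single bond.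

Now for the calculation. The potential imitates ωB97M-V in def2-TZVPD. H6 and C4 trade places: H6 is on the side of O2 before the turn, C4 after the turn. Energies are gas-phase electronic energy, measured from the first minimum. End minus start comes to 0.9 kcal/mol, and the two count as level. The turn crosses an 8.6 kcal/mol barrier. The path began from a single starting conformer. For the barrier the forecast came to 13.5 kcal/mol, 4.9 kcal/mol too high.

Look next at the hinge itself. C3-N6 is 1.37 Å before the turn, 1.44 Å in the transition state and 1.37 Å after the turn. The guess of 1.44 Å for the axis at the saddle point met the computed value. C3-O2 moves from 1.21 Å before the turn to 1.20 Å at the transition state and to 1.21 Å after the turn.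

Then follow the swing. Before the turn the torsion O2-C3-N6-H6 is about 15°, at the saddle point 52°, after the turn about 165°. The torsion angle O2-C3-N6-C4 goes from about -170° through -77° in the transition structure to about 0°. At the saddle point both groups on N6 lean toward O2, one on each face of the carbonyl plane. The sum of the three bond angles at N6 is 360° before the turn, about 340° at the saddle and 358° after the turn. N6-C4 turns as well on the way. The departure from flat about N6-C4 passes from about 50° through about 30° in the transition state to about 55°. Only one of the two ways over the top was followed.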